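`CCC(=O)C[N+:4]([B-:5](F)(F)[CH2:2][CH:9]=[CH2:3])=[CH2:7]`

The bonds at issue in this case are C3-C7, which has to be made, and C2-B5, which has to be broken, in the step `CCC(=O)C[N+:4]([B-:5](F)(F)[CH2:2][CH:9]=[CH2:3])=[CH2:7]>>CCC(=O)C[N:4]([B:5](F)F)[CH2:7][CH2:3][CH:9]=[CH2:2]`. As drawn, from left to right, this step is a transfer of the allyl group from boron to the imine carbon within the adduct of an allylborane with an imine, over a ring of six, giving an aminoborane.

Reading the drawn reactant atom by atom sets out what is at stake. B5 carries two fluorines, the formal negative charge and the allyl group, which is attached through C2 and runs on through C9 to the terminal methylene carbon C3. N4 carries the formal positive charge, a double bond to the methylene carbon C7, and a side chain with a ketone group, in which no bond changes as drawn. N4 is also joined to B5. Counted along the drawn bonds, C7, N4, B5, C2, C9 and C3 form a chain of six atoms, and C3-C7 is the bond that closes them into a ring.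

In the drawn product, C9-C2 rises to a double bond, C3-C9 drops to a single bond, and N4-C7 drops to a single bond. B5 has lost C2, keeps both fluorines and stays joined to N4, and both formal charges are gone. The allyl group therefore ends up on C7 through its former terminus C3, and C2 is now the methylene end. In the calculation, the reacting atoms form a ring of six atoms at the transition state, and that ring is a chair: they lie roughly as in the chair form of cyclohexane, not as in its boat form.

Energies and bond orders come from the calculation. Unless something else is named, barriers are counted from the minimum at the reactant end of the path and given in electronic energy, in the gas phase, at B3LYP-D3(BJ)/def2-SVP. The bond orders are of Wiberg's kind, in the IAO basis.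

With the eye on C3, C7, C2 and B5, once 1% of the stretch of the path in which the bonds change lies behind, the electronic energy at B3LYP-D3(BJ)/def2-SVP in the gas phase has come to 0.9 kcal/mol above the minimum at the reactant end of the path; C3-C7 measures 2.68 Å (bond order 0.11), C2-B5 measures 1.67 Å (0.80). Where on the path does the transition state lie? The transition state lies at 37% of the stretch of the path in which the bonds change. How high does it stand? The calculation gives a 4.2 kcal/mol barrier above the minimum at the reactant end of the path, in electronic energy at B3LYP-D3(BJ)/def2-SVP in the gas phase. Beside it stands a 6.8 kcal/mol barrier above the minimum at the reactant end of the path, in electronic energy at ωB97M-V/def2-TZVP//B3LYP-D3(BJ)/def2-SVP in the gas phase. How far have the bond changes come at that point? Judged by how far the bond changes have come at the transition state, 34% on average (under 40% early, over 60% late), the transition state is early; the per cent of the stretch says where it lies on the way, which is another measure. The path has a single stage.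

Turning again to C3-C7 and C2-B5, once 98% of the stretch of the path in which the bonds change lies behind, the electronic energy at B3LYP-D3(BJ)/def2-SVP in the gas phase has come to 18.8 kcal/mol below the minimum at the reactant end of the path; C3-C7 measures 1.56 Å (bond order 0.96), C2-B5 measures 2.54 Å (0.08). From the point at 98% of that stretch the energy has 5.9 kcal/mol yet to fall to the minimum at the product end of the path. The step has a reaction energy that comes to -24.7 kcal/mol between the minima at the two ends of the path, in electronic energy at B3LYP-D3(BJ)/def2-SVP in the gas phase.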